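`CCC[C:7]1=[CH:6][CH2:4][CH:8]=[C:9](C)[CH2:3]1`

A propyl group sits on C7 and a methyl group on C9 in `CCC[C:7]1=[CH:6][CH2:4][CH:8]=[C:9](C)[CH2:3]1>>CCC[c:7]1[cH:6][cH:4][cH:8][c:9](C)[cH:3]1.[H][H]`, and these two ring carbons flank C3, one of the two carbons that give up a hydrogen. The other such carbon, C4, has C6 and C8 as its ring neighbours, and each of these two bears one hydrogen. C3 and C4 are both ring methylene carbons: C3 holds the named hydrogen H3 and C4 holds the named hydrogen H4, and each holds one further hydrogen that carries no label.

As drawn, from left to right, this step is a loss of dihydrogen from a cyclohexa-1,4-diene to an arene.

What ring do these atoms make? Going round from C7, the atoms run C6, C4, C8, C9, C3 and back to C7, a ring of six carbons. Two ring atoms separate C3 from C4 on either way round: C7 and C6 on one, C9 and C8 on the other. The two hydrogens that leave therefore start on ring carbons with no bond between them.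

Which bonds form and which break? Two bonds break, C3-H3 and H4-C4, and one bond forms, H4-H3. All three belong to the same step, and the new bond joins the two named hydrogens into the dihydrogen on the right of the arrow. No carbon-carbon bond is drawn as made or lost, and the ring stays a ring of six carbons.

What becomes of the rest of the ring? The reactant has its double bonds drawn at C6-C7 and C9-C8, while C4-C6, C4-C8, C7-C3 and C3-C9 are drawn single. In the arene on the right all six of these ring bonds are drawn alike. C3 and C4 each end with the one hydrogen that carried no label, and the propyl and methyl groups stay on C7 and C9, with C3 still between them.

How far have the three drawn bonds come at the saddle point of this step, on the path followed from that point down to both ends, and where does that place the step among others of its class?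

Counted from the minimum at the reactant end of the path, the energies are electronic, at B3LYP-D3(BJ)/def2-SVP in the gas phase; how far a bond has come is measured by the share made of its change in Wiberg bond order from end to end of the path. 46.5 kcal/mol up to the saddle point, -1.1 kcal/mol from end to end of the path. The saddle point has H4-H3 at 1.03 Å (bond order 0.43), H4-C4 at 1.51 Å (bond order 0.45) and C3-H3 at 1.50 Å (bond order 0.46). At the saddle point the three forming and breaking bonds have come 48% of their way on the mean; its class, 113 steps computed alike, has a median of 48%, with eight of ten from 46% to 48%: this step lies at the upper edge of that span, within a point of its end. These steps split at their median reaction energy, -2.4 kcal/mol: the more downhill half has its saddle points at a median of 47%, the other half at 48%: within a point of each other: in this class the two halves do not part; this step is of the less downhill half. Its class beside two others computed alike, in the order of their median reaction energies; each gives that median and the median of how far the bonds have come at the saddle points: a 1,3-dipolar cycloaddition of a nitrile oxide to a nitrile, 69 steps: -52.6 kcal/mol, 21%; a [2+2] cycloaddition of a ketene with an alkene to a cyclobutanone, 53 steps: -28.4 kcal/mol, 41%; this step's class, 113 steps: -2.4 kcal/mol, 48%. Within 2 points of the median of this step's class: there lie eight of ten or more of its steps, and so much a next step of the class has to allow for.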